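`N#CC[N:8]=[N+:7]=[N-:9].C1C[CH:6]=[C:2](C2OCCO2)C1`

Start with the ring of atoms in which the bonds change: five of them, N8, N7, N9, C2 and C6. Three come from the azide and two from the alkene. The reaction as drawn: `N#CC[N:8]=[N+:7]=[N-:9].C1C[CH:6]=[C:2](C2OCCO2)C1>>N#CC[N:8]1[N:7]=[N:9][C@:2]2(C3OCCO3)CCC[C@H:6]12`. The step drawn here, read from left to right, is a 1,3-dipolar cycloaddition of an azide to an alkene.

Left side, for my own sake. In the azide, N8 carries a methylene that leads on to the cyano group, N7 in the middle has the formal plus charge, and N9 at the outer end has the formal minus charge. In the alkene, C6 and C2 share the double bond of a five-membered carbon ring. C6 bears a hydrogen. C2 bears the carbon between the two oxygens of a five-membered ring of its own.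

Right side. N8-C6 and N9-C2 are the two new bonds. The drawn product has a five-membered ring with three nitrogens, fused to the carbon ring. C6-C2 drops to a single bond, and N8-N7 drops to a single bond as well. N8, N7 and N9 stay a connected chain, and the formal charges are gone from the drawing. C2 now has four neighbours other than hydrogen: N9, C6, a ring methylene and the carbon between the oxygens. C6 has N8, C2, a ring methylene and its hydrogen. The drawing tells me which atoms join. It gives no heights and no positions on the path, and those are the open points.

Two conventions for what comes next. The level is B3LYP-D3(BJ)/def2-SVP in the gas phase, the energies are given in electronic energy and a barrier is counted from the complex of the two partners, unless something else is named. By bond order is meant the Wiberg bond order in the IAO basis.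

The pairs to watch are N8 with C6 and N9 with C2. Once 2% of the stretch of the path in which the bonds change lies behind, the electronic energy at B3LYP-D3(BJ)/def2-SVP in the gas phase has come to 8.9 kcal/mol above the complex of the two partners; N8-C6 measures 2.57 Å (bond order 0.06), N9-C2 measures 2.59 Å (0.05).

Where does the transition state lie? The transition state comes at 38% of the stretch of the path in which the bonds change.

How high does the energy stand at that saddle point? The calculation gives a barrier of 15.8 kcal/mol at B3LYP-D3(BJ)/def2-SVP in the gas phase, in electronic energy, above the complex of the two partners. Right beside it goes a barrier of 21.0 kcal/mol at ωB97M-V/def2-TZVP//B3LYP-D3(BJ)/def2-SVP in the gas phase, in electronic energy, above the complex of the two partners.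

How far have the bond changes come there? Judged by how far the bond changes have come at the transition state, 31% on average (under 40% early, over 60% late), the transition state is early; the per cent of the stretch says where it lies on the way, which is another measure. The path has a single stage.

Back to N8 and C6, and to N9 and C2, for one further point. Once 49% of the stretch of the path in which the bonds change lies behind, the electronic energy at B3LYP-D3(BJ)/def2-SVP in the gas phase has come to 14.7 kcal/mol above the complex of the two partners; N8-C6 measures 2.13 Å (bond order 0.39), N9-C2 measures 2.04 Å (0.46). At 49% of that stretch the path is not yet at its end: the energy there lies 45.2 kcal/mol above the minimum at the product end of the path. The step as drawn has a -30.5 kcal/mol reaction energy at B3LYP-D3(BJ)/def2-SVP in the gas phase, in electronic energy, between the minima at the two ends of the path.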